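Question: for `C=[C:8]=[N+:4]=[C:5](C)[N:6]([CH2-:9])[CH3:7]>>C=[C:8](/[N:4]=[C:5](/C)[N:6]=[CH2:9])[CH3:7]`, how high is the barrier, how long are the two changing bonds to the methyl carbon at the saddle point, and where does the transition state lie between reactant and product?

The forecaster could see the drawn structures, the list of bonds that change, the level and the medium; no number of the calculation was available to it. The structures show this. In the reactant `C=[C:8]=[N+:4]=[C:5](C)[N:6]([CH2-:9])[CH3:7]` the methyl carbon C7 is bonded to N6, which also carries the methylene carbon C9 with its formal negative charge, and N4 bears a formal positive charge between C8 and C5. In the product `C=[C:8](/[N:4]=[C:5](/C)[N:6]=[CH2:9])[CH3:7]` no formal charge is drawn. C7-N6 breaks and C7-C8 forms. The reacting atoms C7, N6, C5, N4 and C8 make a ring of five.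

The forecaster reasoned that a reactant with separated charges should stand high in energy against a neutral product. It reasoned that a methyl group would carry charge poorly, and that the angle at the migrating carbon in a small ring should be poor for a displacement. The forecaster thought that the carbanion at C9 would push the transfer from within, and that C8 should be an accessible site for attack. Weighing these, the forecaster expected a barrier held down by that push. For the geometry, the forecaster pictured the methyl group bridging the two termini. The breaking bond was expected to be stretched but still present, and the forming bond was expected to be the longer of the two. The forecaster argued that the energy released should pull the transition state toward the reactant side, while the demands of the ring would hold it back from there. Its guess was a central transition state.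

Now the calculation, geometry before energy. The saddle point shows 2.41 Å for C7-C8 and 2.10 Å for C7-N6 at the transition state. On what is counted in the bonds: the bond orders are of Wiberg's kind, in the IAO basis and the charges are IAO charges, at B3LYP-D3(BJ)/def2-SVP on the data set's geometries. The calculation gives a C7-N6 bond order of 0.42 at the transition state and a C7-C8 bond order of 0.28. On how far each has come: C7-N6 has made 57% of its change in bond order, and C7-C8 has made 28% of its change in bond order. C7-N6 is further along than C7-C8 at the transition state. For the pair, the two forming and breaking bonds have made 43% of their change in bond order on average at the transition state. The neighbouring bonds carry a C9-N6 bond order of 1.66, a C8-N4 bond order of 1.64 and a C5-N4 bond order of 1.29. The migrating carbon holds a charge of -0.42 e on C7.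

For the energies a convention is needed: barriers are counted from the reactant as the data set optimised it on its own; unless something else is named they are given in electronic energy, in the gas phase, at B3LYP-D3/TZVP. The energies are the RGD1 data set's own, at B3LYP-D3/TZVP; the set assigned the saddle point to this reaction with a trained classifier and reports no path followed from it at a DFT level; bond orders and charges are ours, at B3LYP-D3(BJ)/def2-SVP on the data set's geometries. The calculation gives a barrier of 44.6 kcal/mol in electronic energy at B3LYP-D3/TZVP in the gas phase (above the reactant as the data set optimised it on its own). Between the two sides it gives a reaction energy of -36.9 kcal/mol in electronic energy at B3LYP-D3/TZVP in the gas phase (between the molecules of the two sides, each as the data set optimised it on its own). For the back reaction it gives a reverse barrier of 81.5 kcal/mol in electronic energy at B3LYP-D3/TZVP in the gas phase (above the product as the data set optimised it on its own).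

The verdicts, item by item. On the energy: the blind forecast of 28.0 kcal/mol for the barrier in electronic energy at B3LYP-D3/TZVP in the gas phase (above the reactant as the data set optimised it on its own) came out 16.6 kcal/mol too low. On the new bond: the blind forecast of 2.25 Å for C7-C8 at the transition state came out 0.16 Å too short. On the old bond: the forecast of 2.05 Å for C7-N6 came out 0.05 Å too short, which counts as a hit. On the place of the saddle point: the blind forecast that the transition state would be central holds: this is a central transition state.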